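`C[C:5](C)=[N+:4]=[N-:8].c1coc([C:9]#[N:6])n1`

Five atoms make up the ring in which the bonds change: C5, N4 and N8 come from the diazo compound `CC(C)=[N+]=[N-]`, and C9 and N6 come from the cyano group of `N#Cc1ncco1`. The whole step, drawn with labels on the reacting atoms, is `C[C:5](C)=[N+:4]=[N-:8].c1coc([C:9]#[N:6])n1>>C[C:5]1(C)[N:4]=[N:8][N:6]=[C:9]1c1ncco1`. As drawn, from left to right, this step is a 1,3-dipolar cycloaddition of a diazo compound to a cyano group.

Read the structures atom by atom. In the diazo compound, C5 carries two methyl groups and a double bond to N4; N4 is the central nitrogen with the positive formal charge, and N8 is the terminal nitrogen with the negative formal charge. In the other partner, C9 is attached to a carbon of a five-membered ring that holds one oxygen and one nitrogen, and C9 is triply bonded to N6. Two bonds form: C5-C9 and N8-N6. One of them joins carbon to carbon, the other nitrogen to nitrogen. C5-N4 drops to a single bond. C9-N6, triple as drawn in the partner, is a double bond in the drawn product. In that product N8 is bonded to N4 and N6, and N6 is bonded to N8 and C9. C5 keeps both methyl groups and has four single bonds, C9 keeps the five-membered ring as a substituent, and no formal charges remain.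

The path itself comes from the calculation. For all that follows, the level is B3LYP-D3(BJ)/def2-SVP in the gas phase, the energies are given in electronic energy and a barrier is counted from the complex of the two partners, unless something else is named. Charges are IAO charges and bond orders are Wiberg bond orders in the IAO basis.

How far apart do C5 and C9 stand, and N8 and N6, at the start of the stretch in which the bonds change? At 1% of the stretch of the path in which the bonds change, the electronic energy at B3LYP-D3(BJ)/def2-SVP in the gas phase is 7.9 kcal/mol above the complex of the two partners, with C5-C9 at 2.69 Å (bond order 0.06), N8-N6 at 2.71 Å (0.05).

Where along this stretch does the transition state lie? 43% of the stretch of the path in which the bonds change lies before the transition state.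

What do C5-C9 and N8-N6 look like at that place? At 43% of the stretch of the path in which the bonds change, the electronic energy at B3LYP-D3(BJ)/def2-SVP in the gas phase is 14.3 kcal/mol above the complex of the two partners, with C5-C9 at 2.09 Å (bond order 0.37), N8-N6 at 2.35 Å (0.24).

How high is the barrier? The calculation gives a barrier of 14.3 kcal/mol above the complex of the two partners, in electronic energy at B3LYP-D3(BJ)/def2-SVP in the gas phase, beside a barrier of 15.4 kcal/mol above the complex of the two partners, in electronic energy at ωB97M-V/def2-TZVP//B3LYP-D3(BJ)/def2-SVP in the gas phase.

How far have the bond changes come at the transition state? Judged by how far the bond changes have come at the transition state, 31% on average (under 40% early, over 60% late), the transition state is early; the per cent of the stretch says where it lies on the way, which is another measure.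

The path runs in one stage. What separates C5 from C9 and N8 from N6 towards the close of the stretch in which the bonds change? At 98% of the stretch of the path in which the bonds change, the electronic energy at B3LYP-D3(BJ)/def2-SVP in the gas phase is 10.9 kcal/mol below the complex of the two partners, with C5-C9 at 1.53 Å (bond order 0.94), N8-N6 at 1.57 Å (0.93). At 98% of that stretch the path is not yet at its end: the energy there lies 3.6 kcal/mol above the minimum at the product end of the path. The calculation gives a reaction energy of -14.5 kcal/mol between the minima at the two ends of the path, in electronic energy at B3LYP-D3(BJ)/def2-SVP in the gas phase.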